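`CC(C)/[CH:7]=[S+:8]/[O-:9].C[C:4]#[C:6]CO`

Five atoms, C7, S8, O9, C4 and C6, make up the ring in which the bonds change, in the reaction `CC(C)/[CH:7]=[S+:8]/[O-:9].C[C:4]#[C:6]CO>>CC(C)[C@@H:7]1[S:8][O:9][C:4](C)=[C:6]1CO`. The step drawn here, read from left to right, is a 1,3-dipolar cycloaddition of a sulfine (a thiocarbonyl oxide) to an alkyne. This sulfine has two forms, and this step starts from the one with the larger group on carbon across from the oxygen; its barrier and reaction energy count from that form alone. Partner A is `CC(C)/[CH:7]=[S+:8]/[O-:9]`, which bears C7, S8 and O9, and partner B is `C[C:4]#[C:6]CO`, which bears C4 and C6.

The drawing of partner A carries formal charges, plus on S8 and minus on O9, and C7 bears the isopropyl group and one hydrogen. In partner B, C4 bears a methyl group and C6 a hydroxymethyl group. The chain C7, S8, O9 closes onto the two alkyne carbons, and C7-C6 and O9-C4 are the two bonds that form. In the product C7-S8 drops to a single bond, and a double bond joins C4 and C6 where partner B has a triple bond. What is open can be put as questions. How far apart are the joining atoms at the transition state, and how much of each new bond exists there? Which partner gives electrons? How high is the barrier, and where does the step end?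

The optimised saddle point has C7-C6 at 2.23 Å and O9-C4 at 2.19 Å at the transition state, with a single imaginary frequency of 381i cm-1. Against these stand C7-C6 at 1.52 Å at the product end of the path and O9-C4 at 1.36 Å. By bond order is meant the Wiberg bond order in the IAO basis, by charge the IAO charge, at B3LYP-D3(BJ)/def2-SVP. C7-C6 has covered 34% of the way to its product bond order at the transition state, and O9-C4 has covered 25% of the way to its product bond order. Along the ring the saddle point also has a C7-S8 bond order of 1.34 and a C6-C4 bond order of 2.41. The two forming bonds have made 30% of their change in bond order on average, and this is an early transition state. The path has a single stage.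

Now the electrons: partner B has given up 0.05 e of charge at the transition state, and partner A has taken up 0.05 e of charge at the transition state. The frontier orbitals of the separate partners can be set beside this charge shift. The gap from the HOMO of partner B to the LUMO of partner A at B3LYP-D3(BJ)/def2-SVP, 5.0 eV, is smaller than the gap from the HOMO of partner A to the LUMO of partner B at B3LYP-D3(BJ)/def2-SVP, 7.3 eV.

That leaves the energies. Energies are given in electronic energy at ωB97M-V/def2-TZVP//B3LYP-D3(BJ)/def2-SVP in the gas phase and a barrier is counted from the separated molecules, unless something else is named. The calculation gives a barrier that comes to 21.1 kcal/mol above the separated molecules, in electronic energy at ωB97M-V/def2-TZVP//B3LYP-D3(BJ)/def2-SVP in the gas phase. For the closed ring, the computed value is a reaction energy that comes to -55.1 kcal/mol between the separate, relaxed molecules of the two sides, in electronic energy at ωB97M-V/def2-TZVP//B3LYP-D3(BJ)/def2-SVP in the gas phase.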